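Claim nothing yet; start with what is drawn. `C[c:1]1[n:8][n:3][cH:6][n:2][n:11]1` is a six-membered ring with four nitrogen atoms. Its two ring carbons are C1, which bears a methyl group, and C6, which bears a hydrogen. N8 and N11 flank C1, while N2 and N3 flank C6. In `[CH2:4]=[C:10](C)S(C)(=O)=O` the double bond joins C4, a bare methylene end, to C10, which bears a methyl group and a methylsulfonyl group.

What must change? C1-C4 forms and C6-C10 forms, so two new bonds tie the alkene carbons to the ring carbons. C4-C10 drops to a single bond. N11-N2 rises to a double bond, and N8-N3 rises to a double bond as well. C1-N11, C1-N8, N2-C6 and N3-C6 each drop to a single bond.

What would one predict from these structures? The forecaster reasoned that an electron-poor ring and an alkene with a withdrawing sulfonyl group would be a mismatched pair. That mismatch and the two groups on C10 should push the barrier up. Both new bonds were expected to form in a single transition state, so the path should run in one stage. The forecaster reasoned that C10 would be harder to reach than the open methylene end C4. C1-C4 should therefore change before C6-C10. The forecaster judged that the transition state would be central, roughly midway along the path.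

Each of these claims needs testing, and a test needs a convention. What exactly is counted? Barriers are counted from the complex of the two partners; unless something else is named they are given in electronic energy, in the gas phase, at B3LYP-D3(BJ)/def2-SVP. And what measures how far a bond has come? By bond order is meant the Wiberg bond order in the IAO basis.

The place to begin is the gap between each ring carbon and its alkene partner, at the reactant end of the stretch. At 5% of the stretch of the path in which the bonds change the electronic energy at B3LYP-D3(BJ)/def2-SVP in the gas phase is 9.2 kcal/mol above the complex of the two partners, with C1-C4 at 2.59 Å (bond order 0.06), C6-C10 at 2.65 Å (0.05).

Next comes the question of shape: does the energy pass over one summit or several on the way to the product? The blind forecast that the path would run in one stage holds: the path has a single stage.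

How high is that summit? The calculation gives a barrier of 19.1 kcal/mol in electronic energy above the complex of the two partners at B3LYP-D3(BJ)/def2-SVP in the gas phase. Beside it stands a barrier of 21.8 kcal/mol in electronic energy above the complex of the two partners at ωB97M-V/def2-TZVP//B3LYP-D3(BJ)/def2-SVP in the gas phase. As to the height, the blind forecast of 22.0 kcal/mol for the barrier in electronic energy above the complex of the two partners at B3LYP-D3(BJ)/def2-SVP in the gas phase was 2.9 kcal/mol too high.

Where along the stretch does the summit stand? The transition state comes at 53% of the stretch of the path in which the bonds change. The blind forecast that the transition state would be central does not hold: judged by how far the bond changes have come, the transition state is early.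

Two bonds are forming across this summit; do they move in turn or in concert? Each bond can be given its own mark on the stretch. C1-C4 is half changed at 60% of the stretch of the path in which the bonds change, and C6-C10 is half changed at 62% of that stretch. C1-C4 and C6-C10 are about equally far along at the transition state. For the sequence of the two new bonds, the blind forecast that C1-C4 would change before C6-C10 along the path does not hold: along the path C1-C4 and C6-C10 change together.

One thing is left to check: where the atoms stand at the product end of the stretch, past the summit. At 99% of the stretch of the path in which the bonds change the electronic energy at B3LYP-D3(BJ)/def2-SVP in the gas phase is 7.4 kcal/mol below the complex of the two partners, with C1-C4 at 1.66 Å (bond order 0.89), C6-C10 at 1.68 Å (0.87).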